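Let us start with what is drawn on the board. The first molecule, `C[C:4]1([OH:5])C[CH2:1]1`, is a three-membered carbon ring, and C4 is the ring carbon that carries both a methyl group and the hydroxyl group O5-H5. C1 is one of the two methylene carbons of that ring, directly bonded to C4. The second molecule, `[NH:2]=[CH2:6]`, has a methylene end, C6, doubly bonded to N2, which bears one hydrogen. The product, `C[C:4](C[CH2:1][CH2:6][NH2:2])=[O:5]`, is an open chain with a ketone at C4 and a primary amine at N2.

Comparing the two sides tells us what must happen. C6-C1 forms and N2-H5 forms. C1-C4 breaks, which opens the small ring, and O5-H5 breaks. C4-O5 rises to a double bond, and C6-N2 drops to a single bond. If we walk round the atoms involved, O5, H5, N2, C6, C1, C4, we come back to where we started, so the reacting atoms form a ring of six atoms at the transition state.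

What would one expect from the structures alone? A forecaster reasoned that opening the ring would push electrons toward C1 and leave C1 able to attack C6. It reasoned that breaking one carbon-carbon bond while making another should be costly, and that the payback from the opened ring and the new carbonyl would come only past the top. The forecaster thought the hydroxyl proton would be reluctant to leave while the ring is intact. It therefore expected the carbon framework to move ahead of the proton, so that C6-C1 would change before O5-H5. The forecaster pictured heavy-atom reorganisation around a central saddle point, with the proton transfer expected on the descent, so that the path would run in two stages.

Now we follow the computed path, and we need our conventions. On energies: unless something else is named, an energy here is an electronic energy at B3LYP-D3(BJ)/def2-SVP in the gas phase, and a barrier is counted from the complex of the two partners. On bonding: bond orders are Wiberg bond orders in the IAO basis and charges are IAO charges.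

We look at the reactant end of the six-atom ring and ask where H5 sits between O5 and N2 and how distant C6 is from C1: 1% into the stretch of the path in which the bonds change, the electronic energy at B3LYP-D3(BJ)/def2-SVP in the gas phase stands at 13.1 kcal/mol above the complex of the two partners; C6-C1 is 2.61 Å long (bond order 0.04), N2-H5 is 1.65 Å long (0.15), C1-C4 is 1.59 Å long (0.89), O5-H5 is 0.99 Å long (0.73).

Next we want the location of the top, and the transition state comes at 31% of the stretch of the path in which the bonds change. Its height, in the calculation, is a 33.1 kcal/mol barrier in electronic energy above the complex of the two partners at B3LYP-D3(BJ)/def2-SVP in the gas phase. A single-point recalculation on the same geometries gives a 40.1 kcal/mol barrier in electronic energy above the complex of the two partners at ωB97M-V/def2-TZVP//B3LYP-D3(BJ)/def2-SVP in the gas phase. On the height, the blind forecast of 33.0 kcal/mol for the barrier in electronic energy above the complex of the two partners at B3LYP-D3(BJ)/def2-SVP in the gas phase came out 0.1 kcal/mol too low, which counts as a hit. Regarding the place of the saddle point, the blind forecast that the transition state would be central holds: judged by how far the bond changes have come, the transition state is central.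

At the top we can ask how the proton compares with the new carbon-carbon bond: at the transition state, O5-H5 is further along than C6-C1. Over the whole path, along the path N2-H5 and C1-C4 change together. The blind forecast that C6-C1 would change before O5-H5 along the path has the numbers leaning against it: they put O5-H5 ahead, though not by enough on every measure for a firm call.

Then we move on to the product side and look at what remains to be done at C6-C1 and where H5 has ended up: 74% into the stretch of the path in which the bonds change, the electronic energy at B3LYP-D3(BJ)/def2-SVP in the gas phase stands at 7.8 kcal/mol above the complex of the two partners; C6-C1 is 2.06 Å long (bond order 0.77), N2-H5 is 1.02 Å long (0.86), C1-C4 is 2.22 Å long (0.08), O5-H5 is 1.86 Å long (0.05).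

That leaves the question of how the bond changes are spread over the path, and here the blind forecast that the path would run in two stages does not hold: along the path the bonds change in one stage.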